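For the step `CC/[CH:5]=[CH:4]/[CH:6]=[CH2:7].COC(=O)[CH:9]=[CH2:3]>>CC[C@H:5]1[CH:4]=[CH:6][CH2:7][CH2:3][C@H:9]1C(=O)OC`, which bonds change, how far is the barrier corrected, and what margin belongs to a further step? The bonds change in a ring of six reacting atoms at the saddle point: C5, C4, C6, C7, C3 and C9. This saddle point is endo, with the ester carbonyl group s-cis to the reacting C3-C9 double bond. As drawn, from left to right, this step is a Diels-Alder reaction. The diene is an open chain of six carbons: C7 is its methylene end, C5 is its other reacting end and bears the ethyl group, and C4 and C6 are its inner carbons. The dienophile is methyl acrylate: C3 is its methylene end, and C9 bears the methoxycarbonyl group. Two bonds form, C7-C3 and C5-C9. C7-C6 and C4-C5 drop to single bonds, C3-C9 drops to a single bond, and C6-C4 rises to a double bond. The product is a cyclohexene whose one double bond is C6-C4; in it C5 bears the ethyl group and a hydrogen, C9 bears the methoxycarbonyl group and a hydrogen, and both are stereocentres as drawn. In this class two molecules meet at the saddle point; level, geometries and harmonic frequencies: B3LYP-D3(BJ)/def2-SVP, gas phase; both barriers count from the separated molecules. Vibrations keep half a quantum each even at absolute zero: the zero-point energy; its change on the way to the saddle point goes into the barrier. This step's barrier: 8.7 kcal/mol in electronic energy, 10.6 kcal/mol with zero-point energy; the correction is +1.9 kcal/mol. 3,922 steps counted for the class: a median correction of +1.7 kcal/mol, four in five between +1.3 kcal/mol and +2.1 kcal/mol; this step's correction lies inside that range. A margin of 0.4 kcal/mol around the electronic barrier plus 1.7 kcal/mol took in at least four in five of these steps: keep it for a further step. For this step the sum is 10.4 kcal/mol, the computed barrier 10.6 kcal/mol: a gap of 0.2 kcal/mol, inside the margin. This step's electronic barrier is better taken from ωB97M-V/def2-TZVP, which on the same geometries gives 15.9 kcal/mol.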